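Look at the two molecules as drawn before you think about any energy. The diene is `C[C:3]1=[CH:1][CH:8]=[CH:5]C1`, a five-membered ring with a methylene group closing it. Its two diene ends are C3 and C5. C3 carries a methyl group, C5 carries only a hydrogen. The partner is `N#C/[CH:9]=[CH:6]\C#N`, where C9 and C6 each bear a cyano group, both on the same side of the double bond.

Which bonds change? C3-C9 forms and C5-C6 forms. C3-C1, C8-C5 and C9-C6 each drop to a single bond, and C1-C8 rises to a double bond. At the transition state the reacting atoms make a ring of six. The methyl carbon C3 becomes a bridgehead of the bicyclic product.

Where is the fork, then? The bonds are the same in both paths, and only the shape differs. The exo path gives `C[C@@]12C=C[C@@H](C1)[C@@H](C#N)[C@H]2C#N`, and the endo path gives `C[C@]12C=C[C@H](C1)[C@@H](C#N)[C@H]2C#N`.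

What would you say from the structures alone? The forecaster reasoned that the cyano groups in the endo arrangement could make an extra contact with the pi system of the diene. It thought that the slender cyano groups and the small methylene bridge would separate the paths only weakly. To the forecaster the methyl group on C3 should add a slight push toward endo. The forecaster expected that the endo path would have the lower barrier.

Before any energy you need the convention: the level is ωB97M-V/def2-TZVP//B3LYP-D3(BJ)/def2-SVP in the gas phase and the energies are given in electronic energy, unless something else is named; a barrier is counted from the separated molecules. On the question of the barriers, the blind forecast that the endo path would have the lower barrier does not hold: the barrier in electronic energy above the separated molecules at ωB97M-V/def2-TZVP//B3LYP-D3(BJ)/def2-SVP in the gas phase on the endo path, 8.9 kcal/mol, and that on the exo path, 8.8 kcal/mol, are about the same.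

Now follow each path to its saddle point, exo to begin with. The optimised structure has 2.31 Å for C3-C9 and 2.13 Å for C5-C6 at the exo transition state. Turn to the other path and you find 2.26 Å for C3-C9 and 2.18 Å for C5-C6 at the endo transition state. Set them side by side, one bond at a time. At the methyl end, C3-C9 at the endo transition state, 2.26 Å, is shorter than that bond at the exo transition state, 2.31 Å. At the unsubstituted end, C5-C6 at the endo transition state, 2.18 Å, is longer than that bond at the exo transition state, 2.13 Å.

How far have the new bonds come? A word on the yardstick: the bond orders are of Wiberg's kind, in the IAO basis, at B3LYP-D3(BJ)/def2-SVP. By that yardstick at the endo transition state, C5-C6 and C3-C9 are about equally far along, and the transition state is early in both paths. Across the fork, the two paths are about the same in the share of its change in bond order that C3-C9 has made and the share of its change in bond order that C5-C6 has made, all at the transition state.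

What about the product side? In the calculation the reaction energy in electronic energy between the separate, relaxed molecules of the two sides at ωB97M-V/def2-TZVP//B3LYP-D3(BJ)/def2-SVP in the gas phase on the endo path, -33.2 kcal/mol, and that on the exo path, -32.7 kcal/mol, are about the same.

Does the geometry's own level tell you something on the barriers too? There the barrier in electronic energy above the separated molecules at B3LYP-D3(BJ)/def2-SVP in the gas phase on the endo path, 4.6 kcal/mol, and that on the exo path, 4.1 kcal/mol, are about the same.

Back to the common zero for the gap itself: the barrier in electronic energy above the separated molecules at ωB97M-V/def2-TZVP//B3LYP-D3(BJ)/def2-SVP in the gas phase of the exo path and that of the endo path lie 0.1 kcal/mol apart, which counts as about the same. The verdict for your notes is that the exo path and the endo path lie too close to name a winner.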